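Look first at the groups on and next to the reacting atoms in this reaction: `COC(=O)C[C@:3]12O[C@H:2]([CH:7]=[CH:9]1)[C:5](C(F)(F)F)=[C:4]2C(F)(F)F>>COC(=O)C[c:3]1o[cH:2][cH:7][cH:9]1.FC(F)(F)[C:5]#[C:4]C(F)(F)F`. As drawn, from left to right, this step is a retro-Diels-Alder loss of an alkyne from a 7-oxanorbornadiene to a furan. C3 has no hydrogen: it bears a methylene that leads on to a methyl ester, and it is bonded to the ring oxygen, C4 and C9. The ester group stands one carbon away from C3, so it is not on a reacting atom itself. C2, at the other end of the oxygen bridge, bears one hydrogen and is bonded to the ring oxygen, C5 and C7. C4 and C5 are joined by a double bond, and each bears a trifluoromethyl group. C7 and C9 are joined by the second double bond of the reactant, and each bears one hydrogen. Six carbons make up a six-membered ring, and the oxygen spans two of them, which closes two five-membered rings. One molecule goes in and two come out. Two carbon-carbon single bonds break: C3-C4 and C2-C5. C5-C4 rises to a triple bond, and its two carbons leave as the alkyne, each with its trifluoromethyl group. C3-C9 and C7-C2 each rise to a double bond, and C9-C7 drops to a single bond. The remaining ring is the five-membered furan, with the methylene and its ester on C3 and a hydrogen on C2. The two carbon-oxygen bonds of the bridge stay in place, and the side chain takes no part in any bond change. Both barriers are electronic energies in the gas phase, counted from the reactant at its lowest located minimum, on geometries from B3LYP-D3(BJ)/def2-SVP. 34.1 kcal/mol at M06-2X/def2-TZVP, 38.2 kcal/mol at ωB97M-V/def2-TZVP: this step's barrier moves by +4.1 kcal/mol between the two. Its class, 153 steps computed alike, has a median of +3.8 kcal/mol for that change, with eight of ten from +3.4 kcal/mol to +4.3 kcal/mol: this step lies inside that span. In eight of ten or more of these steps the class's median, added to the barrier at M06-2X/def2-TZVP, gave the barrier at ωB97M-V/def2-TZVP to within 0.5 kcal/mol: on a next step of the class computed alike allow for that much. For this step too the sum came within the allowance: 37.9 kcal/mol, 0.3 kcal/mol from its barrier at ωB97M-V/def2-TZVP.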